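`[H]/N=[C:6](\N)[CH2:8][C:4](=[N:3]/[H])/[N:7]=N/[H]`

C6-N7 forms and C8-C6 breaks: these are the bonds to be made and broken in `[H]/N=[C:6](\N)[CH2:8][C:4](=[N:3]/[H])/[N:7]=N/[H]>>[H]/N=[N+:7]([C:4](=[NH:3])[CH2-:8])\[C:6](N)=N\[H]`. A class here gathers steps in which the same bonds change; in this step a carbon-nitrogen bond forms and a carbon-carbon bond breaks; its fellow members are steps that start from one molecule, from two public data sets, recomputed here. The class takes in which changing bonds share an atom and leaves out all else in a structure; in size the members go up to 10 non-hydrogen atoms.

What is the reactant? It is a single neutral open chain without a ring, in which the methylene carbon C8 bears two hydrogens and joins C6 to C4.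

What sits at C6? This carbon carries an amino group and an imino group, whose nitrogen bears one hydrogen, and it is bonded to C8.

What sits at the other end of the chain? C4 carries an imino group through N3, which bears one hydrogen, and it is singly bonded to N7. N7 bears no hydrogen and is doubly bonded to a terminal nitrogen, which bears one hydrogen. Two atoms, C8 and C4, separate C6 from N7 along the chain.

What is new in the product? C6-N7 is the new bond. N7 now has three neighbours, C4, C6 and the terminal nitrogen, and it bears a formal positive charge. C8 is now a terminal methylene group bonded to C4 alone, and it bears a formal negative charge.

One level throughout, B3LYP-D3(BJ)/def2-SVP, gas phase, geometries and harmonic frequencies included; in this class one molecule passes through the saddle point; each barrier is taken from the minimum at the reactant end of the path. A barrier with zero-point energy is the electronic barrier plus the change in the energy that vibrations retain at absolute zero. In electronic energy the barrier is 69.3 kcal/mol, with zero-point energy 66.2 kcal/mol: this step's correction comes to -3.1 kcal/mol. 250 steps counted for the class: a median correction of -2.1 kcal/mol, four in five between -3.1 kcal/mol and -1.7 kcal/mol; this step's correction lies at the lower end of that range. Taking 2.1 kcal/mol off the electronic barrier of each of these steps gave the one with zero-point energy to within 1.0 kcal/mol in at least four cases in five: the margin to keep. Here: 69.3 kcal/mol less 2.1 kcal/mol leaves 67.2 kcal/mol, against 66.2 kcal/mol computed: 1.0 kcal/mol apart, inside the margin.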